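Which bonds have to be made and which broken in `N#Cc1ccc([C:9]#[N+:6][N-:4][C:1](C2CC2)=[O:7])cc1>>N#Cc1ccc(-[c:9]2[n:6][n:4][c:1](C3CC3)[o:7]2)cc1`? C9-O7 is the one bond that forms, and the drawing shows no bond breaking. C1-O7 drops to a single bond, N4-C1 gains double-bond character, and C9-N6 goes from a triple bond to a ring bond. The step drawn here, read from left to right, is a ring closure of an N-acyl nitrile imine to a 1,3,4-oxadiazole. The product holds a five-membered ring, with the oxygen between two ring carbons.

A sceptic wants three things settled. How high does the saddle point stand? What reaction energy closes the step? And how far does each number differ from level to level? The saddle point and the minima on both sides were optimised at B3LYP-D3(BJ)/def2-SVP in gas phase, and every other level is a single point on those geometries. Unless something else is named, an energy here is an electronic energy at B3LYP-D3(BJ)/def2-SVP in the gas phase and a barrier is counted from the reactant at its lowest located minimum.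

For the closure of C9-O7, the calculation gives a barrier of 6.8 kcal/mol in electronic energy above the reactant at its lowest located minimum at B3LYP-D3(BJ)/def2-SVP in the gas phase. The step ends with a -31.4 kcal/mol reaction energy in electronic energy between the reactant and the product, each at its lowest located minimum at B3LYP-D3(BJ)/def2-SVP in the gas phase.

Does the barrier depend on the basis set? The test is B3LYP-D3(BJ)/def2-TZVP, which keeps the functional and exchanges the basis set. This single point yields a barrier of 6.9 kcal/mol in electronic energy above the reactant at its lowest located minimum at B3LYP-D3(BJ)/def2-TZVP//B3LYP-D3(BJ)/def2-SVP in the gas phase. For the whole step it yields a -30.4 kcal/mol reaction energy in electronic energy between the reactant and the product, each at its lowest located minimum at B3LYP-D3(BJ)/def2-TZVP//B3LYP-D3(BJ)/def2-SVP in the gas phase. How far apart do the two barriers stand? Going from B3LYP-D3(BJ)/def2-SVP to B3LYP-D3(BJ)/def2-TZVP//B3LYP-D3(BJ)/def2-SVP, in electronic energy in the gas phase, moves the barrier, counted from the reactant at its lowest located minimum, by 0.1 kcal/mol: the two values count as about the same.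

What does another functional give? The next two levels share one functional and carry two basis sets, beginning with M06-2X/6-31G(d). Here the closure has a barrier of 7.4 kcal/mol in electronic energy above the reactant at its lowest located minimum at M06-2X/6-31G(d)//B3LYP-D3(BJ)/def2-SVP in the gas phase, and the step has a -41.0 kcal/mol reaction energy in electronic energy between the reactant and the product, each at its lowest located minimum at M06-2X/6-31G(d)//B3LYP-D3(BJ)/def2-SVP in the gas phase. Measured against the geometry's own level, going from B3LYP-D3(BJ)/def2-SVP to M06-2X/6-31G(d)//B3LYP-D3(BJ)/def2-SVP, in electronic energy in the gas phase, moves the barrier, counted from the reactant at its lowest located minimum, by 0.6 kcal/mol: the two values count as about the same.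

The second of the pair is M06-2X/def2-TZVP. The saddle point now stands at a barrier of 8.8 kcal/mol in electronic energy above the reactant at its lowest located minimum at M06-2X/def2-TZVP//B3LYP-D3(BJ)/def2-SVP in the gas phase, and the step comes with a -37.3 kcal/mol reaction energy in electronic energy between the reactant and the product, each at its lowest located minimum at M06-2X/def2-TZVP//B3LYP-D3(BJ)/def2-SVP in the gas phase. What is the shift this time? Going from B3LYP-D3(BJ)/def2-SVP to M06-2X/def2-TZVP//B3LYP-D3(BJ)/def2-SVP, in electronic energy in the gas phase, raises the barrier, counted from the reactant at its lowest located minimum, by 2.0 kcal/mol.

One level remains to be checked, ωB97X-D/def2-SVP, which brings a third functional on the original basis set. It assigns the closure a barrier of 7.3 kcal/mol in electronic energy above the reactant at its lowest located minimum at ωB97X-D/def2-SVP//B3LYP-D3(BJ)/def2-SVP in the gas phase, and the step a -37.9 kcal/mol reaction energy in electronic energy between the reactant and the product, each at its lowest located minimum at ωB97X-D/def2-SVP//B3LYP-D3(BJ)/def2-SVP in the gas phase. The last comparison is with the starting level: going from B3LYP-D3(BJ)/def2-SVP to ωB97X-D/def2-SVP//B3LYP-D3(BJ)/def2-SVP, in electronic energy in the gas phase, moves the barrier, counted from the reactant at its lowest located minimum, by 0.5 kcal/mol: the two values count as about the same.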